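What could the forecaster see, and what not? It had the two structures and the bonds that change between them, and it had no number of the calculation. The drawing is this: `C[S@@:8]([CH2:4][C:7](c1ccccc1F)=[CH2:5])=[O:9]>>C[S:8][O:9][CH2:5][C:7](c1ccccc1F)=[CH2:4]`. The step drawn here, read from left to right, is a [2,3]-sigmatropic rearrangement of an allylic sulfoxide or selenoxide (the Mislow-Evans type).

What can be read off before any energy is known? In the reactant, S8 carries a methyl group, O9 and C4. The chain runs on from C4 to C7, which bears an ortho-fluorinated phenyl ring and a double bond to C5. In the product, O9 stands between S8 and C5, and the double bond lies between C7 and C4. So C4-S8 breaks and C5-O9 forms. C5-C7 drops to a single bond, C7-C4 rises to a double bond, and S8-O9 drops to a single bond.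

What has to be known beyond the drawing? Three things: how high the barrier is, how long C4-S8 and C5-O9 are at the transition state, and where on the path that point lies.

The forecaster pictured the breaking of C4-S8 and the making of C5-O9 as one cyclic event through a ring of five atoms: S8, O9, C5, C7 and C4. It reasoned that the ring on C7 should take a little off the barrier by delocalizing what develops at C7 during the step, but that premise is mistaken: C7 is the middle carbon of the allyl unit, and such a unit carries charge or radical character at its ends. The forecaster judged the barrier from the intrinsic height it assumed for a step with sulfur in the ring. The forecaster reasoned that the reactant should be somewhat more stable than the product. It mistakenly thought the product would trade a carbon-sulfur bond for a weaker oxygen-sulfur single bond; the trade is in fact for a carbon-oxygen bond, while the existing sulfur-oxygen bond drops to a single bond. From a mildly uphill step the forecaster inferred a transition state near the middle of the path. It pictured C4-S8 stretched beyond its normal length and C5-O9 still long, and it concluded that the two would go with a roughly synchronous transition state.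

Against what is any height to be measured? What follows is electronic energy at ωB97M-V/def2-TZVP on geometries from B3LYP-D3(BJ)/def2-SVP in the gas phase, with each barrier counted from the minimum at the reactant end of the path, wherever nothing else is named. How far apart do the two ends of the path lie? The calculation gives a reaction energy that comes to 1.3 kcal/mol in electronic energy between the minima at the two ends of the path at ωB97M-V/def2-TZVP//B3LYP-D3(BJ)/def2-SVP in the gas phase.

And the climb itself? The path has to clear a 25.3 kcal/mol barrier in electronic energy above the minimum at the reactant end of the path at ωB97M-V/def2-TZVP//B3LYP-D3(BJ)/def2-SVP in the gas phase. The blind forecast of 21.0 kcal/mol for the barrier in electronic energy above the minimum at the reactant end of the path at ωB97M-V/def2-TZVP//B3LYP-D3(BJ)/def2-SVP in the gas phase proved 4.3 kcal/mol too low.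

An energy leaves the geometry at the saddle point open, so the lengths come next. Start with the breaking bond, which the calculation takes from a C4-S8 distance of 1.89 Å at the reactant end of the path to a C4-S8 distance of 2.46 Å at the transition state. The forecast of 2.35 Å for C4-S8 proved 0.11 Å too short, which counts as a hit.

The other bond needs the same check. The product holds a C5-O9 distance of 1.44 Å at the product end of the path, and the optimised structure at the saddle point has a C5-O9 distance of 2.05 Å at the transition state. The forecast of 2.05 Å for C5-O9 proved exactly right, which counts as a hit.

The next question needs a measure of bonding. The charges are IAO charges and the bond orders are of Wiberg's kind, in the IAO basis, at B3LYP-D3(BJ)/def2-SVP. What stands at the saddle point? The two bonds of the drawing carry a bond order of 0.37 for C5-O9 at the transition state and a bond order of 0.37 for C4-S8. The carbon frame shows a bond order of 1.42 for C7-C4 and a bond order of 1.42 for C5-C7. The link from sulfur to oxygen comes to a bond order of 1.15 for S8-O9.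

And the charges on that sulfur-oxygen pair? The reactant end has S8 with a charge of 1.03 e at the reactant end of the path, and the saddle point has S8 with a charge of 0.67 e at the transition state. Oxygen goes from O9 with a charge of -0.86 e at the reactant end of the path to O9 with a charge of -0.69 e at the transition state. The two carbon ends remain to be checked. One goes from C4 with a charge of -0.38 e at the reactant end of the path to C4 with a charge of -0.27 e at the transition state, and the other from C5 with a charge of -0.27 e at the reactant end of the path to C5 with a charge of -0.16 e at the transition state.

Where on the path, then, does the saddle point lie? C5-O9 stands at 37% of its change in bond order, and C4-S8 stands at 54% of its change in bond order. C4-S8 is further along than C5-O9 at the transition state. On average the two forming and breaking bonds stand at 46% of their change in bond order at the transition state. The blind forecast that the transition state would be central holds: this is a central transition state.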